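A: Can you take me through this step, and tell me what margin to keep on a further step like it?

B: Start with what sits on the reacting atoms as drawn: `[CH2:7]=[N+:9]=[N-:4].O=[N+]([O-])c1ccc([C:2]#[CH:8])cc1>>O=[N+]([O-])c1ccc([C:2]2=[CH:8][CH2:7][N:9]=[N:4]2)cc1`. On one side stands `[CH2:7]=[N+:9]=[N-:4]`, a diazo compound with no substituent on its carbon. C7 is a methylene end with two hydrogens, double-bonded to N9, which bears the positive formal charge, and N4 at the other end of the chain bears the negative one. The partner is `O=[N+]([O-])c1ccc([C:2]#[CH:8])cc1`, an alkyne with a hydrogen on one end and an aromatic ring on the other. C8 carries that one hydrogen, and C2 carries a benzene ring with a nitro group at the ring position opposite the alkyne. As drawn, from left to right, this step is a 1,3-dipolar cycloaddition of a diazo compound to an alkyne. On the product side stands `O=[N+]([O-])c1ccc([C:2]2=[CH:8][CH2:7][N:9]=[N:4]2)cc1`, a five-membered ring built from C2, C8, C7, N9 and N4. Two bonds form: C7-C8 and N4-C2. In the ring, C7 is bonded to C8 and N9, and C2, with its benzene ring, is bonded to N4. C7-N9 drops to a single bond. C2-C8, a triple bond in the alkyne, stands as a double bond in the ring. No drawn bond breaks outright, and N9 and N4 carry no formal charge in the product. Only the level of the energy changes: the geometries are those of B3LYP-D3(BJ)/def2-SVP; by reaction energy is meant the difference between the separate, relaxed molecules of the two sides; the energies are electronic, in the gas phase. At B3LYP/def2-SVP this step's reaction energy is -51.2 kcal/mol; at B3LYP-D3(BJ)/def2-SVP it is -56.4 kcal/mol, a shift of -5.2 kcal/mol. Within the class, over 479 counted steps, the shift has its median at -7.3 kcal/mol; -9.5 kcal/mol to -5.5 kcal/mol holds eight of ten; this step, one of those counted, lies over that span. With a further step of this class in hand, the reaction energy at B3LYP-D3(BJ)/def2-SVP is estimated as the one at B3LYP/def2-SVP less 7.3 kcal/mol; the margin is 2.2 kcal/mol, as far as that span reaches from the median; the margin is on the shift between the two levels alone, not on how accurate either level is. On this step: -51.2 kcal/mol less 7.3 kcal/mol gives -58.5 kcal/mol; at B3LYP-D3(BJ)/def2-SVP the calculation gives -56.4 kcal/mol, a gap of 2.1 kcal/mol, inside the margin; a step beyond the span's end nearer the median can still lie inside the margin, which is the span's longer side.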